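Take the bonds that have to be made and broken, as the atom labels mark them in this step: `CO[C:8]1=[CH:9][CH:3]=[CH:4]C1.N#C[C:6]#[CH:1]>>CO[C@@:8]12C[C@@H:4]([CH:3]=[CH:9]1)[C:6](C#N)=[CH:1]2`. The step drawn here, read from left to right, is a Diels-Alder reaction with an alkyne as the dienophile.

What are the two molecules? The one on the left is a cyclopentadiene, a five-membered ring with C8-C9 and C3-C4 as its two double bonds. Its fifth ring atom is a methylene carbon, joined to both C8 and C4. C8 carries a methoxy group, while C9, C3 and C4 each carry one hydrogen. The partner is a short alkyne with C1-C6 as its triple bond: C1 carries one hydrogen and C6 carries a cyano group.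

Which bonds form? Two of them, C8-C1 and C4-C6, each joining an end of the diene to an end of the alkyne. Which bonds break? None outright, and every other change is a change of order. C8-C9 and C3-C4 each drop to a single bond. C9-C3, the single bond between them, rises to a double bond. C1-C6 drops to a double bond. At the saddle point, the reacting atoms C8, C9, C3, C4, C6 and C1 form a ring of six atoms.

What is new in the product? It is bicyclic, and the old methylene carbon now bridges C8 and C4. C8 bears the methoxy group and is bonded to C1, which keeps its hydrogen. C4 keeps its hydrogen and is bonded to C6, which bears the cyano group.

Counted from the separated molecules: electronic energies, gas phase, geometries from B3LYP-D3(BJ)/def2-SVP throughout. From B3LYP-D3(BJ)/def2-SVP to B3LYP-D3(BJ)/def2-TZVP this step's barrier goes from 11.2 kcal/mol to 13.8 kcal/mol: by +2.6 kcal/mol. For that change the class's median is +2.5 kcal/mol over 78 steps computed alike; eight of ten lie between +1.6 kcal/mol and +3.1 kcal/mol; this step lies inside that span. The barrier at B3LYP-D3(BJ)/def2-SVP with the class's median added came within 0.9 kcal/mol of the barrier at B3LYP-D3(BJ)/def2-TZVP in eight of ten or more of these steps: allow for as much on a next step of the class. On this step itself 11.2 kcal/mol with the median added gives 13.7 kcal/mol, 0.1 kcal/mol from the 13.8 kcal/mol at B3LYP-D3(BJ)/def2-TZVP: within that allowance; with nothing added the two barriers lie 2.6 kcal/mol apart; this step is one of the 78 steps counted.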